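Which bonds have to be made and broken, named by their atom labels, in `CC(=O)OC[C:3]#[N+:5][CH-:1]/[CH:4]=[N:7]/C>>CC(=O)OC[c:3]1[n:7](C)[cH:4][cH:1][n:5]1`?

The step drawn here, read from left to right, is a ring closure of a C-imidoyl nitrile ylide to an imidazole.

C3-N7 is the one bond to be made, and the atoms joined on the left all stay joined on the right. Both sides hold the same atoms, with one molecule on each. On the left stands an open-chain nitrile ylide, neutral overall, with a formal positive charge on N5 and a formal negative charge on C1. N5 is joined to C3 by a triple bond, and C3 carries the acetoxymethyl group. At the other end of the chain, N7 is an imine nitrogen that bears a methyl group and is doubly bonded to C4. On the right stands a neutral imidazole, a five-membered ring of C3, N7, C4, C1 and N5 with no formal charges. The new bond joins the nitrile carbon C3 to the imine nitrogen N7, and this closes the ring. In the ring drawn with localised bonds, C3-N5 drops to a double bond, C4-N7 drops to a single bond and C1-C4 rises to a double bond.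

In this class one molecule becomes another; a reaction energy here is the product side's energy less the reactant side's, taken between the reactant and the product, each at its lowest located minimum; a single level serves throughout, B3LYP-D3(BJ)/def2-SVP in the gas phase, for geometries and harmonic frequencies too; each species counts as an ideal gas at 1 atm, 298.15 K; what is called the entropy term is minus the temperature times the change of entropy: plus where entropy is lost, minus where it is gained. The correction of this step is +4.2 kcal/mol: its reaction energy is -58.8 kcal/mol in electronic energy and -54.6 kcal/mol in free energy. By itself the entropy term is +1.7 kcal/mol: no molecule is gained or lost, so almost none of the free motion becomes vibration, or vibration free motion; beside the entropy term stands +2.5 kcal/mol of zero-point energy and thermal enthalpy. For the 17,607 computed steps of whatever class in which one molecule becomes another, the largest with 26 non-hydrogen atoms, +0.1 kcal/mol is the median correction, and from -1.6 kcal/mol to +3.1 kcal/mol lie four in five; without a class to go by, the rule by the count of molecules gives the estimate: the electronic reaction energy itself, with a margin of 3.0 kcal/mol. For the 77 steps counted in this class alone the correction has a median of +4.9 kcal/mol and spans +3.8 kcal/mol to +5.8 kcal/mol in four cases of five; the step told here stands inside that range. To estimate the reaction energy in free energy of a further step of this class, add 4.9 kcal/mol to its electronic reaction energy and allow a margin of 1.1 kcal/mol (how far that range reaches from its median: at least four in five of the counted steps stay within that margin); it is the correction's spread that the margin measures: how accurate the reaction energy is at this level is another matter. Worked on this step, the rule by the count of molecules keeps -58.8 kcal/mol; the calculation has -54.6 kcal/mol; the two lie 4.2 kcal/mol apart, outside the count's margin of 3.0 kcal/mol. The class's rule, worked likewise: -58.8 kcal/mol plus 4.9 kcal/mol gives -53.9 kcal/mol, and that lies 0.7 kcal/mol from the computed -54.6 kcal/mol, inside the class's margin of 1.1 kcal/mol; on this step the class's rule is the closer of the two.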